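What happens between this alkyne and this borane, and how should I read its barrier and the margin for a similar step?

Begin with the reacting atoms in `CO[C:4]#[CH:6].c1ccc2c(c1)O[BH:1]O2>>CO[C:4](=[CH2:6])[B:1]1Oc2ccccc2O1`. On the left, C4 carries a methoxy group through its oxygen, C6 carries one hydrogen, and the two carbons are joined by a triple bond; B1 carries H1 and two oxygens.

The step drawn here, read from left to right, is a hydroboration of an alkyne by a free monomeric borane, boron and hydrogen adding to one side over four centres.

The alkyne is methoxyacetylene, with its triple bond at the end of the chain. The borane is catecholborane: the boron and its two oxygens belong to a five-membered ring, which shares an edge with a benzene ring. Between the two molecules, C4-B1 forms and C6-H1 forms, while B1-H1 breaks. C4-C6, a triple bond in the alkyne, is a double bond in the product. What is new in that product: C4 bears B1 beside the methoxy group, and C6 is a methylene end bearing the former H1 beside its original hydrogen.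

One level throughout, B3LYP-D3(BJ)/def2-SVP, gas phase, geometries and harmonic frequencies included; in this class two molecules meet at the saddle point; each barrier is taken from the separated molecules. The zero-point energy is the vibrational energy left at absolute zero; the saddle point's share less the starting point's is added to the electronic barrier. +0.3 kcal/mol: that is the correction of this step, whose barrier is 25.0 kcal/mol in electronic energy and 25.3 kcal/mol with zero-point energy. Among 76 steps of this class the correction runs from +0.1 kcal/mol to +2.2 kcal/mol in four cases of five, with +1.8 kcal/mol as its median; the step told here lies inside that range. For a further step of the class: its electronic barrier plus 1.8 kcal/mol, margin 1.7 kcal/mol: enough in at least four of five counted steps. 25.0 kcal/mol plus 1.8 kcal/mol makes 26.8 kcal/mol; computed: 25.3 kcal/mol; the gap, 1.5 kcal/mol, lies inside the margin.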